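Which groups sit on or next to the reacting atoms? You read that straight off the drawing: `CCC(=O)[N-:4][N+:1](C)=[CH2:3].C[Se][CH:6]=[CH2:5]>>CCC(=O)[N:4]1[N:1](C)[CH2:3][C@H:6]([Se]C)[CH2:5]1`. As drawn, from left to right, this step is a 1,3-dipolar cycloaddition of an azomethine imine to an alkene. Take the azomethine imine, `CCC(=O)[N-:4][N+:1](C)=[CH2:3]`. What does N4 carry? A propanoyl group, bonded through its carbonyl carbon, and the formal negative charge. Its neighbour N1 carries a methyl group and the formal positive charge, and it is double-bonded to C3, a methylene end. Now the alkene, `C[Se][CH:6]=[CH2:5]`. C6 bears a methylseleno group and one hydrogen, and C5, at the other end of the double bond, is a methylene end. Which bonds must change? C3-C6 forms, joining the methylene end of the azomethine imine to the substituted alkene carbon. N4-C5 forms, joining the acylated nitrogen to the unsubstituted alkene carbon. C3-N1 drops to a single bond, and C6-C5 drops to a single bond. What is new in the product, `CCC(=O)[N:4]1[CH2:5][C@@H:6]([Se]C)[CH2:3][N:1]1C`? A five-membered ring of N4, N1, C3, C6 and C5, with both formal charges gone and C6 now a stereocentre carrying the methylseleno group. The geometries come from B3LYP-D3(BJ)/def2-SVP; the barriers, electronic energies in the gas phase, count from the separated molecules. +3.9 kcal/mol: by so much this step's barrier moves from B3LYP-D3(BJ)/def2-SVP, 5.8 kcal/mol, to B3LYP-D3(BJ)/def2-TZVP, 9.7 kcal/mol. The median move among 339 steps of its class computed alike is +4.9 kcal/mol; between +3.8 kcal/mol and +6.1 kcal/mol fall eight of ten moves: this step lies inside that span. The B3LYP-D3(BJ)/def2-TZVP barrier of a next step computed alike is estimated from its B3LYP-D3(BJ)/def2-SVP barrier by adding the class's median, and 1.2 kcal/mol is the allowance: in the class itself that held for eight of ten or more of the steps. Left as it stands, this step's 5.8 kcal/mol at B3LYP-D3(BJ)/def2-SVP lies 3.9 kcal/mol from its barrier at B3LYP-D3(BJ)/def2-TZVP; the sum with the median, 10.7 kcal/mol, is 1.0 kcal/mol off, within the allowance. The 339 steps counted include this step.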